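Let us put on the board what the forecaster could see, and what it could not. It had the two drawn structures, the list of changing bonds and the question; it had no number from any calculation. The reactant is `C1C[CH2:7][O:6][CH:9]=N1`, a six-membered ring in which O6 sits between C7, which carries H7, and C9, which is doubly bonded to nitrogen. The product is `C(C[CH:7]=[O:6])N=[CH2:9]`, an open chain. Between the two drawings C7-H7 breaks, C9-H7 forms, O6-C9 breaks, and C7-O6 rises to a double bond. The reacting atoms H7, C7, O6 and C9 form a ring of four atoms at the transition state.

The forecaster reasoned that a hydrogen bridging two carbons with an oxygen between them would have poor overlap. It reasoned that the carbon-oxygen sigma bond to be given up should be only partly repaid at the transition state by the developing carbonyl group. The forecaster thought that opening the ring would bring no relief to help the barrier, and that the nitrogen could do little for positive charge at C9. From these reasons it expected a costly step. The forecaster expected the product to lie somewhat above the reactant, so that the transition state should be central. It pictured the hydrogen close to equidistant between the two carbons, both partial bonds stretched, and it guessed the new bond to C9 to be slightly the longer one.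

Bond orders (Wiberg, IAO basis) and IAO charges are ours, at B3LYP-D3(BJ)/def2-SVP on the geometries of the data set of Grambow, Pattanaik and Green, as is any energy named at that level. The saddle point and the energies at B97-D3/def2-mSVP are that set's own: electronic energies in the gas phase, each side as the set optimised it. The set checked that the motion of the imaginary mode fits the bonds that change, and it reports no path followed down from the saddle point.

We take the geometry before anything else. The bond being made is drawn in the product with a C9-H7 distance of 1.11 Å in the product. The optimised saddle point has a C9-H7 distance of 1.43 Å at the transition state. On that bond, the forecast of 1.42 Å for C9-H7 was 0.01 Å too short, which counts as a hit. Now the bond that gives up the hydrogen, where we find a C7-H7 distance of 1.10 Å in the reactant. Beside it we write a C7-H7 distance of 1.33 Å at the transition state. The forecast of 1.37 Å for C7-H7 was 0.04 Å too long, which counts as a hit. The third side of the four-membered ring shows an O6-C9 distance of 1.37 Å in the reactant and an O6-C9 distance of 1.99 Å at the transition state.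

Next we ask how far each bond has come in bond order. For the two bonds to hydrogen: C9-H7 has made 38% of its change in bond order, and C7-H7 has made 50% of its change in bond order. For the carbon-oxygen bond, O6-C9 has made 70% of its change in bond order. Averaged over them, the three forming and breaking bonds have made 52% of their change in bond order on average. As to where the saddle point lies, the blind forecast that the transition state would be central holds: the saddle point is central.

That leaves the energies. Between the two sides the calculation finds a 15.4 kcal/mol reaction energy. For the way back we write down a 63.8 kcal/mol reverse barrier above the product. In the forward direction there is a barrier above the reactant that comes to 79.2 kcal/mol. Here the blind forecast of 57.0 kcal/mol for the barrier was 22.2 kcal/mol too low.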